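`C[N-:8][N+:5]#[C:1]C(F)(F)F.CC(C)O[CH:9]=[CH2:7]`

Student: Which bonds change when these two molecules react, and how does the path run from one end to the other?

Tutor: Begin with the ring of five atoms in which the bonds change: C1, N5 and N8 belong to one molecule, C7 and C9 to the other. Here is the reaction as drawn: `C[N-:8][N+:5]#[C:1]C(F)(F)F.CC(C)O[CH:9]=[CH2:7]>>CC(C)O[C@H:9]1[C:1](C(F)(F)F)=[N:5][N:8](C)[CH2:7]1`. As drawn, from left to right, this step is a 1,3-dipolar cycloaddition of a nitrile imine to an alkene.

Take the molecule on the left, `C[N-:8][N+:5]#[C:1]C(F)(F)F`. N8 carries a methyl group and the negative charge, N5 carries the positive charge, and C1 carries the trifluoromethyl group. C1-N5 is drawn as a triple bond. Its partner, `CC(C)O[CH:9]=[CH2:7]`, has a double bond between C9 and C7. C9 carries the oxygen of the isopropoxy group, and C7 is a methylene end.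

Now read across the arrow to `CC(C)O[C@H:9]1[C:1](C(F)(F)F)=[N:5][N:8](C)[CH2:7]1`. C1-C9 forms and N8-C7 forms, so two new bonds close the ring. C9-C7 drops to a single bond, and C1-N5 is drawn as a double bond on this side. C9 keeps the isopropoxy group, C1 keeps the trifluoromethyl group, and N8 keeps its methyl group. The molecule as drawn carries no formal charges.

That much can be read from the drawing. What it leaves open is the path itself, so we need two conventions for what comes next. The setting, unless another is named: electronic energy, B3LYP-D3(BJ)/def2-SVP, the gas phase, with a barrier measured from the complex of the two partners. Also, the charges are IAO charges and the bond orders are of Wiberg's kind, in the IAO basis.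

Begin with the distances C1-C9 and N8-C7. At 26% of the stretch of the path in which the bonds change, the electronic energy at B3LYP-D3(BJ)/def2-SVP in the gas phase is 11.3 kcal/mol above the complex of the two partners, with C1-C9 at 2.46 Å (bond order 0.17), N8-C7 at 2.43 Å (0.17).

Where does the transition state lie? The transition state is reached at 33% of the stretch of the path in which the bonds change.

How high is it? Computed, the climb comes out as a barrier of 11.7 kcal/mol above the complex of the two partners, in electronic energy at B3LYP-D3(BJ)/def2-SVP in the gas phase, with a barrier of 14.5 kcal/mol above the complex of the two partners, in electronic energy at ωB97M-V/def2-TZVP//B3LYP-D3(BJ)/def2-SVP in the gas phase right beside it.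

Is this transition state early or late? Early or late is judged here by the bond orders: on average the two forming bonds have come 25% of their way at the transition state (early under 40%, late over 60%), which makes it early; the place on the way, in per cent of the stretch, is a second measure. Along the path the bonds change in one stage.

Now look again at C1-C9 and N8-C7, on the other side of the transition state. At 96% of the stretch of the path in which the bonds change, the electronic energy at B3LYP-D3(BJ)/def2-SVP in the gas phase is 37.3 kcal/mol below the complex of the two partners, with C1-C9 at 1.73 Å (bond order 0.88), N8-C7 at 1.56 Å (0.93).

At 96% of that stretch the path is not yet at its end: the energy there lies 20.2 kcal/mol above the minimum at the product end of the path. The calculation gives a reaction energy that comes to -57.5 kcal/mol between the minima at the two ends of the path, in electronic energy at B3LYP-D3(BJ)/def2-SVP in the gas phase.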